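`C[C:5](C)=[N+:3]=[N-:7].COC(=O)C[C:2](C)=[CH2:9]`

The question is this: how high is the barrier for each group on C2 when the diazo compound `C[C:5](C)=[N+:3]=[N-:7]` adds to five alkenes, and what else differs from member to member?

C5, the diazo carbon, carries two methyl groups and is bonded to N3, which is bonded to the terminal N7. C2 of the alkene carries one methyl group and the group that varies, and C9 at the other end of the double bond is a methylene end. For the (methoxycarbonyl)methyl member the reaction is drawn as `C[C:5](C)=[N+:3]=[N-:7].COC(=O)C[C:2](C)=[CH2:9]>>COC(=O)C[C@:2]1(C)[C:5](C)(C)[N:3]=[N:7][CH2:9]1`. Two bonds form, C5-C2 and N7-C9, and the reacting atoms make a ring of five atoms at the transition state. C5-N3 drops to a single bond, and C2-C9 drops to a single bond. The product `COC(=O)C[C@@:2]1(C)[CH2:9][N:7]=[N:3][C:5]1(C)C` holds a ring made of C2, C5, N3, N7 and C9.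

The members can be grouped by the atom bonded to C2. In the (methoxycarbonyl)methyl member `[CH2:9]=[C:2](C)CC(=O)OC` and the propyl member `[CH2:9]=[C:2](C)CCC`, that atom is a methylene carbon. The ester group of the former stands one carbon away from C2, and the latter is a plain chain. In the cyclobutyl member `[CH2:9]=[C:2](C)C1CCC1` and the 1,3-dioxolan-2-yl member `[CH2:9]=[C:2](C)C1OCCO1`, it is a ring carbon bearing one hydrogen. The cyclobutyl ring holds four carbons, and the dioxolane ring holds five atoms, with two oxygen atoms flanking the carbon on C2. In the propanoyl member `[CH2:9]=[C:2](C)C(=O)CC`, the carbonyl carbon is bonded directly to C2.

The forecaster reasoned that the dipole would be electron-rich at carbon, so the barrier should fall when withdrawing or conjugating groups lower the accepting orbital of the alkene. It argued that a large group on C2 should raise the barrier, because C5 would bring two methyl groups to a carbon that would itself become quaternary. The propanoyl member would then stand below the others, with a conjugated carbonyl group that should be planar and not very demanding. The (methoxycarbonyl)methyl member would come next, with an inductive pull from a flexible chain expected to be no larger than an alkyl chain. The propyl member would give a middle barrier as a mildly donating primary alkyl group. The forecaster judged that the branching of the 1,3-dioxolan-2-yl member would slightly outweigh the help of its two oxygens, and that this would put it above the propyl member. The cyclobutyl member should stand above them all, being branched and purely alkyl, with no electronic compensation expected.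

As for the energies, energies are given in electronic energy at ωB97M-V/def2-TZVP//B3LYP-D3(BJ)/def2-SVP in the gas phase and a barrier is counted from the separated molecules, unless something else is named. Turning to the five barriers, the blind forecast that the barriers would rise in the order the propanoyl member, the (methoxycarbonyl)methyl member, the propyl member, the 1,3-dioxolan-2-yl member and the cyclobutyl member does not hold: in rising order of the barrier in electronic energy above the separated molecules at ωB97M-V/def2-TZVP//B3LYP-D3(BJ)/def2-SVP in the gas phase: the propanoyl member, 10.7 kcal/mol; the 1,3-dioxolan-2-yl member, 13.6 kcal/mol; the (methoxycarbonyl)methyl member, 16.3 kcal/mol; the propyl member, 17.6 kcal/mol, and the cyclobutyl member, 17.9 kcal/mol, about the same. The series covers a range of 7.2 kcal/mol between the lowest and the highest value of the barrier in electronic energy above the separated molecules at ωB97M-V/def2-TZVP//B3LYP-D3(BJ)/def2-SVP in the gas phase in the series.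

Does the reaction energy vary along with the barrier? In rising order of the reaction energy in electronic energy between the separate, relaxed molecules of the two sides at ωB97M-V/def2-TZVP//B3LYP-D3(BJ)/def2-SVP in the gas phase: the 1,3-dioxolan-2-yl member, -42.1 kcal/mol; the (methoxycarbonyl)methyl member, -39.5 kcal/mol, and the cyclobutyl member, -39.4 kcal/mol, and the propyl member, -38.9 kcal/mol, and the propanoyl member, -38.8 kcal/mol, about the same.

For how far each bond has come, bond orders are Wiberg bond orders in the IAO basis, at B3LYP-D3(BJ)/def2-SVP. Now the transition state itself: the transition state is early in all five members. How long is N7-C9 at that point in each member? In rising order of the length of N7-C9 at the transition state: the propanoyl member, 2.04 Å; the propyl member, 2.16 Å, and the (methoxycarbonyl)methyl member, 2.17 Å, and the cyclobutyl member, 2.17 Å, and the 1,3-dioxolan-2-yl member, 2.18 Å, about the same. And how far has that bond come? In rising order of the share of its change in bond order that N7-C9 has made at the transition state: the (methoxycarbonyl)methyl member, 35%, and the 1,3-dioxolan-2-yl member, 35%, and the cyclobutyl member, 35%, and the propyl member, 36%, about the same; the propanoyl member, 44%.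

The other new bond comes next. In the propanoyl member the optimised structure has C5-C2 measuring 2.38 Å at the transition state of the propanoyl member, and C5-C2 stands at 32% of its change in bond order. The 1,3-dioxolan-2-yl member has C5-C2 measuring 2.36 Å at the transition state of the 1,3-dioxolan-2-yl member, and C5-C2 stands at 33% of its change in bond order. For the remaining three, C5-C2 stands at 34% of its change in bond order at the transition state of the (methoxycarbonyl)methyl member; C5-C2 stands at 35% of its change in bond order at the transition state of the cyclobutyl member; C5-C2 stands at 35% of its change in bond order at the transition state of the propyl member.

Within a single member the two new bonds can also be set side by side. At the transition state of the (methoxycarbonyl)methyl member, N7-C9 and C5-C2 are about equally far along, and at the transition state of the cyclobutyl member, N7-C9 and C5-C2 are about equally far along. Likewise, N7-C9 and C5-C2 are about equally far along at the transition state of the 1,3-dioxolan-2-yl member, and at the transition state of the propyl member, N7-C9 and C5-C2 are about equally far along.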